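I start from the bonds in `N#CCC1(CC#N)CC[C:6](=[O+:9][O-:7])CC1>>N#CCC1(CC#N)CC[C:6]2(CC1)[O:9][O:7]2`: C6-O7 has to form, and C6-O9 drops to a single bond. As drawn, from left to right, this step is a closure of a carbonyl oxide to a dioxirane.

I read the drawing. C6 is a carbon of a six-membered ring, and it carries O9, which bears the formal positive charge. O7 bears the formal negative charge and is bonded to O9. The two oxygens stay bonded to each other. In the product, C6, O9 and O7 make a three-membered ring, and both formal charges are gone. The ring carbon across from C6 holds two cyanomethyl arms, and the drawing shows them unchanged on both sides. The step has one saddle point, with a minimum on each side.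

Now the structures behind the energies. The saddle point and the minima on both sides were optimised at B3LYP-D3(BJ)/def2-SVP in gas phase. Every other level is a single point on those structures. So I have open questions. How far does each level stand from the geometry's own level? How high is the barrier at each? What is the reaction energy at each? Unless something else is named, an energy here is an electronic energy at B3LYP-D3(BJ)/def2-SVP in the gas phase and a barrier is counted from the reactant at its lowest located minimum.

I take the shifts before the barriers. I keep the functional and change the basis set. In the calculation, from B3LYP-D3(BJ)/def2-SVP to B3LYP-D3(BJ)/6-31G(d)//B3LYP-D3(BJ)/def2-SVP the barrier, counted from the reactant at its lowest located minimum, falls by 1.6 kcal/mol; both barriers are in electronic energy in the gas phase. Next I take the two levels that share one functional and differ in basis set. With the first of them, from B3LYP-D3(BJ)/def2-SVP to M06-2X/6-311+G(d,p)//B3LYP-D3(BJ)/def2-SVP the barrier, counted from the reactant at its lowest located minimum, moves by 0.2 kcal/mol: the two values count as about the same; both barriers are in electronic energy in the gas phase. With the second, from B3LYP-D3(BJ)/def2-SVP to M06-2X/def2-TZVP//B3LYP-D3(BJ)/def2-SVP the barrier, counted from the reactant at its lowest located minimum, moves by 0.5 kcal/mol: the two values count as about the same; both barriers are in electronic energy in the gas phase. Now I keep the basis set and change the functional. Here, from B3LYP-D3(BJ)/def2-SVP to PBE0-D3(BJ)/def2-SVP//B3LYP-D3(BJ)/def2-SVP the barrier, counted from the reactant at its lowest located minimum, rises by 1.8 kcal/mol; both barriers are in electronic energy in the gas phase. The last level changes both names. There, from B3LYP-D3(BJ)/def2-SVP to ωB97X-D/def2-TZVP//B3LYP-D3(BJ)/def2-SVP the barrier, counted from the reactant at its lowest located minimum, moves by 0.2 kcal/mol: the two values count as about the same; both barriers are in electronic energy in the gas phase.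

Now the barriers themselves, in the same order. Level after level on the same structures (the saddle point and the minima on both sides, from B3LYP-D3(BJ)/def2-SVP), the barrier in electronic energy above the reactant at its lowest located minimum in the gas phase reads 22.3 kcal/mol at B3LYP-D3(BJ)/def2-SVP, 20.7 kcal/mol at B3LYP-D3(BJ)/6-31G(d), 22.1 kcal/mol at M06-2X/6-311+G(d,p), 21.8 kcal/mol at M06-2X/def2-TZVP, 24.1 kcal/mol at PBE0-D3(BJ)/def2-SVP and 22.1 kcal/mol at ωB97X-D/def2-TZVP.

Last, I set the product against the reactant, again in that order. The geometry's level gives a reaction energy of -21.3 kcal/mol between the reactant and the product, each at its lowest located minimum, in electronic energy at B3LYP-D3(BJ)/def2-SVP in the gas phase. With the changed basis set comes a reaction energy of -22.2 kcal/mol between the reactant and the product, each at its lowest located minimum, in electronic energy at B3LYP-D3(BJ)/6-31G(d)//B3LYP-D3(BJ)/def2-SVP in the gas phase. The first of the two levels that share a functional gives a reaction energy of -27.0 kcal/mol between the reactant and the product, each at its lowest located minimum, in electronic energy at M06-2X/6-311+G(d,p)//B3LYP-D3(BJ)/def2-SVP in the gas phase. The second gives a reaction energy of -27.6 kcal/mol between the reactant and the product, each at its lowest located minimum, in electronic energy at M06-2X/def2-TZVP//B3LYP-D3(BJ)/def2-SVP in the gas phase. Then comes a reaction energy of -24.3 kcal/mol between the reactant and the product, each at its lowest located minimum, in electronic energy at PBE0-D3(BJ)/def2-SVP//B3LYP-D3(BJ)/def2-SVP in the gas phase. The last level gives a reaction energy of -24.2 kcal/mol between the reactant and the product, each at its lowest located minimum, in electronic energy at ωB97X-D/def2-TZVP//B3LYP-D3(BJ)/def2-SVP in the gas phase.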